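Two ketenes combine here: what happens at their atoms, and how high is the barrier?

Start with what stands on the reacting atoms in `CC(C)=[C:5]=[O:8].O=[C:3]=[C:1](Cl)Cl>>CC(C)=[C:5]1[O:8][C:3](=O)[C:1]1(Cl)Cl`: two methyl groups on the carbon next to C5, and two chlorine atoms on C1.

As drawn, from left to right, this step is a [2+2] cycloaddition of two ketenes to a 4-alkylidene beta-lactone (the diketene type).

Take the left-hand molecule, `CC(C)=[C:5]=[O:8]`. Its C5 is the central carbon of a ketene. C5 carries a double bond to O8 and a double bond to the carbon with the two methyl groups, and it bears no hydrogen. O8 is the terminal oxygen of that ketene and bears nothing else.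

The right-hand molecule, `O=[C:3]=[C:1](Cl)Cl`, is a ketene as well. Its C3 is the central carbon, with a double bond to an oxygen that has no label and a double bond to C1. C1 is the terminal carbon of this ketene, and the two chlorine atoms are its only substituents.

Two bonds form. C1-C5 forms, joining the carbon with the chlorine atoms to the central carbon of the dimethyl ketene. C3-O8 forms, joining the central carbon of the dichloro ketene to the oxygen of the dimethyl ketene. Two double bonds give way in exchange. C5-O8 drops to a single bond, and C1-C3 drops to a single bond.

The product, `CC(C)=[C:5]1[O:8][C:3](=O)[C:1]1(Cl)Cl`, has a new four-membered ring. The ring atoms, in order, are C5, O8, C3 and C1. C5 now bears a double bond outside the ring to the carbon with the two methyl groups, and C3 is the carbonyl carbon of the lactone.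

Geometries from B3LYP-D3(BJ)/def2-SVP; on them electronic energies in the gas phase, barriers from the separated molecules. 22.5 kcal/mol at B3LYP-D3(BJ)/def2-SVP, 25.2 kcal/mol at B3LYP-D3(BJ)/def2-TZVP: this step's barrier moves by +2.7 kcal/mol between the two. Over 266 steps of the class, computed alike, that change has a median of +2.5 kcal/mol; its middle eight tenths run from +1.2 kcal/mol to +3.4 kcal/mol: this step lies inside that span. What to allow for on a next step of this class computed alike: 1.3 kcal/mol around the barrier at B3LYP-D3(BJ)/def2-SVP with the class's median added, as in eight of ten or more of these steps. This step's own sum, 25.0 kcal/mol, misses its barrier at B3LYP-D3(BJ)/def2-TZVP by 0.2 kcal/mol: within the allowance.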